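`[cH:4]1[cH:9][cH:8][n:3][n:5][cH:7]1.CN(C)C(=O)[CH:1]=[CH2:11]>>CN(C)C(=O)[C@@H:1]1[C@@H:7]2[CH:4]=[CH:9][C@@H:8]([N:3]=[N:5]2)[CH2:11]1`

`[cH:4]1[cH:9][cH:8][n:3][n:5][cH:7]1.C[Se][CH:1]=[CH2:11]>>C[Se][C@H:1]1[C@H:7]2[CH:4]=[CH:9][C@H:8]([N:3]=[N:5]2)[CH2:11]1`

The two reactions shown share their class: either one, taken from left to right as drawn, is a Diels-Alder reaction of an azine with an alkene or allene.

The single change between the two reactions is the group on C1: the dimethylcarbamoyl member carries a dimethylcarbamoyl group there, bound through its carbonyl carbon, and the methylseleno member carries a methylseleno group, bound through selenium. On the left-hand side of each reaction stand two molecules: pyridazine, a six-membered ring of C4, C9, C8, N3, N5 and C7, and an alkene with the double bond C1-C11, whose C11 is a methylene end. On the right-hand side stands one bicyclic molecule, in which the bridgeheads C7 and C8 are linked by three two-atom bridges: C1-C11, C4-C9 and N3-N5. The bonds new to the right-hand side are C8-C11 and C7-C1, and no bond between two atoms of the left-hand side is gone altogether. C1-C11 drops to a single bond. C4-C9 and N3-N5 rise to double bonds, while C8-N3, N5-C7, C9-C8 and C4-C7 drop to single bonds. The changed group sits directly on an atom whose bonds change: on the left-hand side on the alkene carbon C1, on the right-hand side on the bridge carbon C1, which is bonded to C7 and C11.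

Two reaction energies within 1.0 kcal/mol of each other are too close to call; otherwise the more negative one is named as the lower; reactants and products keep the structures optimised at B3LYP-D3(BJ)/def2-SVP, where their harmonic frequencies are computed as well; neither the level nor the medium changes: each number is a reaction energy at B3LYP-D3(BJ)/def2-SVP in the gas phase; either member's reaction energy is a difference between the separate, relaxed molecules of the two sides: right-hand side less left-hand side; free energy is meant at 298.15 K, with each molecule as an ideal gas at 1 atm; two molecules end as one in both reactions: translation and rotation are given up for vibration, a loss of entropy that the free energy counts and the electronic energy does not.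

In electronic energy the dimethylcarbamoyl member shows a reaction energy of -9.7 kcal/mol, the methylseleno member one of -7.8 kcal/mol: the dimethylcarbamoyl member is lower in reaction energy by 1.9 kcal/mol.

The dimethylcarbamoyl member has a reaction energy of 8.3 kcal/mol in free energy, the methylseleno member one of 8.6 kcal/mol, 0.3 kcal/mol from each other: no lower member is named.

The methylseleno member's reaction energy less the dimethylcarbamoyl member's equals the energy of an exchange on paper, in which the methylseleno member's reaction runs forwards and the dimethylcarbamoyl member's backwards.

On going from electronic energy to free energy the reaction energy of the dimethylcarbamoyl member shifts by +18.0 kcal/mol, the one of the methylseleno member by +16.4 kcal/mol; the difference between the two changes by 1.6 kcal/mol, from +1.9 kcal/mol to +0.3 kcal/mol.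

For this class the count runs over 319 pairs, which draw on 277 reactions: a pair's difference changes by a median of 0.6 kcal/mol, against 18.9 kcal/mol for a reaction energy alone, both as sizes; in eight pairs out of ten the change is 1.1 kcal/mol or less; ranking is possible in electronic energy for 233 pairs: in free energy the ranking comes out the same in 213, opposite in none, too close to call in 20; this pair is one of the pairs counted for the class.

For a pair of the class that was not counted, no correction is applied: the difference in electronic energy is taken over in free energy, and eight times out of ten that misses by 1.1 kcal/mol or less; the ranking is kept in 213 of 233 ranked pairs; for a single reaction energy the median shift is 18.9 kcal/mol: at least twice a difference's 0.6 kcal/mol; agreement between the two settings is counted; the accuracy of the harmonic treatment is a separate matter.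

Carried over unchanged, this pair's difference would be off by 1.6 kcal/mol, outside the 1.1 kcal/mol allowed; the ranking that can be given in electronic energy, with the dimethylcarbamoyl member lower, is too close to call in free energy.

How often such an estimate holds was counted on some computed cases of the class; for further cases it may hold less often.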